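I read the groups off the drawing: `C/[N:8]=[N+:5](\C)[N-:3]C(=O)C(F)(F)F.C[CH:2]=[CH2:4]>>C[N:8]1[N:5](C)[N:3](C(=O)C(F)(F)F)[C@@H:2](C)[CH2:4]1`. N3 carries the formal negative charge and the trifluoroacetyl group. N5 carries a methyl group and the formal positive charge. N8 carries a methyl group and a double bond to N5. In propene, C2 bears the methyl group and C4 is the methylene end. The second member swaps one group: `CCOC(=O)[N-:3]/[N+:5](C)=[N:8]/C`. N3 now bears the ethoxycarbonyl group. So the change sits directly on a reacting atom.

I list what must happen. N8-C4 forms. N3-C2 forms. N8-N5 drops to a single bond. C4-C2 drops to a single bond. The product is a five-membered ring.

Now the forecast from the structures alone. The forecaster reasoned that the charge on N3 would spread into the acyl carbonyl. It reasoned that the ethoxy oxygen would push electron density back into that carbonyl. The forecaster expected the trifluoroacetyl group to withdraw much more strongly and to stabilise the starting molecule. It thought that N3 would then be a poorer nucleophile toward C2. The forecaster argued that the reverse orbital interaction would improve and offset part of this. The forecaster concluded that the ethoxycarbonyl member would have the lower barrier, and it guessed a figure for the gap.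

The level is ωB97M-V/def2-TZVP//B3LYP-D3(BJ)/def2-SVP in the gas phase and the energies are given in electronic energy, unless something else is named; a barrier is counted from the separated molecules. The blind forecast that the ethoxycarbonyl member would have the lower barrier holds: the barrier in electronic energy above the separated molecules at ωB97M-V/def2-TZVP//B3LYP-D3(BJ)/def2-SVP in the gas phase for the ethoxycarbonyl member, 11.0 kcal/mol, is lower than that for the trifluoroacetyl member, 12.6 kcal/mol. On the size of the gap, the blind forecast of 2.0 kcal/mol for the gap by which the ethoxycarbonyl member would lie below the other, both barriers taken in electronic energy above the separated molecules at ωB97M-V/def2-TZVP//B3LYP-D3(BJ)/def2-SVP in the gas phase, came out 0.4 kcal/mol too large, which counts as a hit.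

I pin down the effect of the swap. In the calculation, the barrier in electronic energy above the separated molecules at ωB97M-V/def2-TZVP//B3LYP-D3(BJ)/def2-SVP in the gas phase of the ethoxycarbonyl member lies 1.6 kcal/mol below that of the trifluoroacetyl member.

Now the transition states. Bond orders are Wiberg bond orders in the IAO basis and charges are IAO charges, at B3LYP-D3(BJ)/def2-SVP. I go to the bond on the changed atom, N3-C2. N3-C2 at the transition state of the trifluoroacetyl member, 2.22 Å, is longer than that bond at the transition state of the ethoxycarbonyl member, 2.16 Å. The other new bond is N8-C4. N8-C4 at the transition state of the trifluoroacetyl member, 2.03 Å, is shorter than that bond at the transition state of the ethoxycarbonyl member, 2.12 Å.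

I stay inside each member now. N8-C4 at the transition state of the trifluoroacetyl member, 2.03 Å, is shorter than N3-C2, 2.22 Å. N8-C4 at the transition state of the ethoxycarbonyl member, 2.12 Å, is shorter than N3-C2, 2.16 Å. N8-C4 and N3-C2 are about equally far along at the transition state of the ethoxycarbonyl member. As for the place on the path, the transition state is early in both members.

Charges come next. The two members are about the same in the charge on N3, the charge on C4 and the charge on C2, all at the transition state. For N8 the calculation has N8 with a charge of -0.15 e at the transition state of the trifluoroacetyl member, beside N8 with a charge of -0.17 e at the transition state of the ethoxycarbonyl member.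

Where does the step end? The reaction energy in electronic energy between the separate, relaxed molecules of the two sides at ωB97M-V/def2-TZVP//B3LYP-D3(BJ)/def2-SVP in the gas phase for the trifluoroacetyl member, -50.6 kcal/mol, and that for the ethoxycarbonyl member, -51.3 kcal/mol, are about the same.

I check the barriers once more. The barrier in electronic energy above the separated molecules at B3LYP-D3(BJ)/def2-SVP in the gas phase for the trifluoroacetyl member, 4.5 kcal/mol, and that for the ethoxycarbonyl member, 4.0 kcal/mol, are about the same.

And the N8-C4 distance at the transition state: does it go with the barrier here?

In this pair the lower barrier in electronic energy above the separated molecules at ωB97M-V/def2-TZVP//B3LYP-D3(BJ)/def2-SVP in the gas phase goes with the longer N8-C4 distance at the transition state.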